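We stand at the reactant end of the path and write the whole step on the board: `C/[CH:9]=[CH:6]/[N-:2][N+:3]#[C:8]C(F)(F)F>>C[C@H:9]1[CH:6]=[N:2][N:3]=[C:8]1C(F)(F)F`. Let us take the left side atom by atom. C9 carries the methyl group and is double-bonded to C6. C6 is single-bonded to N2, and N2 carries the formal negative charge. N2 is single-bonded to N3, which carries the formal positive charge. N3 is triple-bonded to C8, and C8 carries the trifluoromethyl group. So the chain runs C9, C6, N2, N3, C8, with a methyl group at one end and a trifluoromethyl group at the other.

The step drawn here, read from left to right, is a 1,5-electrocyclisation of an N-vinyl nitrile imine.

Now the right side. It is a ring of five atoms, and it carries no formal charges. Walking round it, we meet C9, C6, N2, N3 and C8, and the walk closes through C8-C9. That is the bond that forms. C9 now holds the methyl group, one hydrogen, C6 and C8. In the drawing, C6-C9 drops to a single bond, N3-C8 drops to a double bond and N2-C6 rises to a double bond. N2-N3 is drawn single on both sides.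

That much we can read from the board. For the path itself we need two conventions. Unless the sentence names something else, read every energy as electronic energy at B3LYP-D3(BJ)/def2-SVP in the gas phase and every barrier as measured from the minimum at the reactant end of the path. The charges are IAO charges and the bond orders are of Wiberg's kind, in the IAO basis.

The atoms to look at are C8 and C9, the two ends of the bond that closes the ring. The point at 3% of the stretch of the path in which the bonds change has an electronic energy at B3LYP-D3(BJ)/def2-SVP in the gas phase of 14.3 kcal/mol above the minimum at the reactant end of the path, with 2.70 Å for C8-C9 (bond order 0.14).

How high is the barrier of this step? The calculation gives a barrier of 17.4 kcal/mol at B3LYP-D3(BJ)/def2-SVP in the gas phase, in electronic energy, above the minimum at the reactant end of the path. Beside it we set a barrier of 13.9 kcal/mol at ωB97M-V/def2-TZVP//B3LYP-D3(BJ)/def2-SVP in the gas phase, in electronic energy, above the minimum at the reactant end of the path.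

Where does the transition state lie? The transition state comes at 29% of the stretch of the path in which the bonds change. How far has the bond change come there? Judged by how far the bond change has come at the transition state, 25% (under 40% early, over 60% late), the transition state is early; the per cent of the stretch says where it lies on the way, which is another measure. The path runs in one stage.

Where on the stretch does C8-C9 stand midway in its change? C8-C9 has made half of its change by 48% of the stretch of the path in which the bonds change.

We turn once more to C8 and C9. The point at 98% of the stretch of the path in which the bonds change has an electronic energy at B3LYP-D3(BJ)/def2-SVP in the gas phase of 14.5 kcal/mol below the minimum at the reactant end of the path, with 1.65 Å for C8-C9 (bond order 0.94). From the point at 98% of that stretch the energy has 24.5 kcal/mol yet to fall to the minimum at the product end of the path. The calculation assigns the whole step a -39.0 kcal/mol reaction energy at B3LYP-D3(BJ)/def2-SVP in the gas phase, in electronic energy, between the minima at the two ends of the path. With the geometries unchanged, a better level, ωB97M-V/def2-TZVP, gives this step a reaction energy of -51.2 kcal/mol.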